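`N#C[C:3]1=[CH:2][CH:8]=[CH:9][CH2:1][S:10](=O)(=O)[CH2:7]1`

How far apart do two kinds of calculation put the barrier of this step, and what can I allow for on a next step of its class?

Let's start with the groups around the reacting atoms. The sulfur S10 carries two oxygens and stands in a seven-membered ring between two methylene carbons, C1 and C7. Next to C7 lies C3, which bears the cyano group; next to C1 lies C9, which bears a hydrogen. Here is the step as drawn: `N#C[C:3]1=[CH:2][CH:8]=[CH:9][CH2:1][S:10](=O)(=O)[CH2:7]1>>N#C[C:3](/[CH:2]=[CH:8]\[CH:9]=[CH2:1])=[CH2:7].O=[S:10]=O`.

As drawn, from left to right, this step is a cheletropic loss of sulfur dioxide from a 2,7-dihydrothiepine 1,1-dioxide to a hexa-1,3,5-triene whose middle double bond is cis along the chain.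

Two bonds break, C1-S10 and C7-S10, and S10 leaves the ring with its two oxygens as `O=S=O`. Around the remaining carbons the double bonds change places. C1-C9 rises to a double bond, C8-C2 rises to a double bond, and C3-C7 rises to a double bond. C9-C8 drops to a single bond, and C2-C3 drops to a single bond. In the open chain `[CH2:1]=[CH:9]/[CH:8]=[CH:2]\[C:3](=[CH2:7])C#N`, C1 and C7 are each a methylene end, and the cyano group stands on C3 at the branch of the chain.

Gas phase, electronic energies, barriers from the reactant at its lowest located minimum; the geometries come from B3LYP-D3(BJ)/def2-SVP. Between B3LYP/def2-SVP and B3LYP-D3(BJ)/def2-SVP this step's barrier moves by +1.8 kcal/mol: from 19.2 kcal/mol to 21.0 kcal/mol. Its class, 109 steps computed alike, has a median of +1.6 kcal/mol for that change, with eight of ten from +0.8 kcal/mol to +1.8 kcal/mol: this step lies at the upper edge of that span. What carries over to a next step computed alike is the barrier at B3LYP/def2-SVP plus the class's median, with an allowance of 0.8 kcal/mol, as an estimate of the barrier at B3LYP-D3(BJ)/def2-SVP: it held in eight of ten or more of these steps. With nothing added this step's barriers at B3LYP/def2-SVP and at B3LYP-D3(BJ)/def2-SVP lie 1.8 kcal/mol apart; with the median added the sum reads 20.8 kcal/mol and misses by 0.2 kcal/mol: within the allowance. This step is one of the 109 steps counted. This step's barrier is better taken from ωB97M-V/def2-TZVP, which on the same geometries gives 36.9 kcal/mol.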